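`COC[C:8](=[O:1])[C:4]1=[C:9]([CH3:7])CCC1`

Start with what you can read off the drawing. The carbonyl carbon C8 is double-bonded to O1, it carries a methoxymethyl group, and its remaining neighbour is C4. The molecule holds a five-membered carbon ring. C4 and C9 are both members of that ring and are joined by a double bond. C9 bears the methyl carbon C7, and H7 is one of the hydrogens on C7. So O1 and the methyl group stand at the two ends of the chain O1, C8, C4, C9, C7. Here is the step as drawn: `COC[C:8](=[O:1])[C:4]1=[C:9]([CH3:7])CCC1>>COC/[C:8]([OH:1])=[C:4]1\CCC[C:9]1=[CH2:7]`.

As drawn, from left to right, this step is a [1,5] sigmatropic shift of hydrogen from a methyl group, cis to the carbonyl group, to the oxygen of an enone or enal, giving a dienol.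

What has to change? H7-C7 breaks and H7-O1 forms. In the drawing, C7-C9 rises to a double bond and C4-C8 rises to a double bond, while C9-C4 drops to a single bond and C8-O1 drops to a single bond.

What would you expect from the structures alone? The forecaster reasoned that the step trades a strong carbon-hydrogen bond and a carbonyl pi bond for a weaker oxygen-hydrogen bond and a carbon-carbon pi bond, though it was mistaken about the oxygen-hydrogen bond, which in such a tally is stronger than the carbon-hydrogen bond. It concluded that the step should run uphill, and it reasoned that an uphill step should have a late transition state, close to the dienol. It thought the hydrogen would have to reach over a rigid ring framework, and it expected the barrier to come from that reach. The forecaster expected H7-C7 to begin stretching before H7-O1 had formed to any degree, all within one passage through a single transition state.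

Now follow the path, with two conventions to settle on the way in. The setting, unless another is named: electronic energy, B3LYP-D3(BJ)/def2-SVP, the gas phase, with a barrier measured from the minimum at the reactant end of the path. By bond order is meant the Wiberg bond order in the IAO basis.

Keep your eye on H7 and its two bonds, H7-C7 and H7-O1. 24% into the stretch of the path in which the bonds change, the electronic energy at B3LYP-D3(BJ)/def2-SVP in the gas phase stands at 19.5 kcal/mol above the minimum at the reactant end of the path; H7-O1 is 1.55 Å long (bond order 0.14), H7-C7 is 1.15 Å long (0.75).

Where does the transition state lie? The transition state lies at 41% of the stretch of the path in which the bonds change.

How high is it? The calculation gives a barrier of 32.0 kcal/mol above the minimum at the reactant end of the path, in electronic energy at ωB97M-V/def2-TZVP//B3LYP-D3(BJ)/def2-SVP in the gas phase. On the path itself, the climb comes out as a barrier of 29.3 kcal/mol above the minimum at the reactant end of the path, in electronic energy at B3LYP-D3(BJ)/def2-SVP in the gas phase. The blind forecast of 31.0 kcal/mol for the barrier in electronic energy above the minimum at the reactant end of the path at B3LYP-D3(BJ)/def2-SVP in the gas phase proved 1.7 kcal/mol too high, which counts as a hit.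

How far along are the bonds at that saddle point? The blind forecast that the transition state would be late does not hold: at the transition state the two forming and breaking bonds stand, on average, at 54% of their change in bond order; under 40% counts as early and over 60% as late, so it is central; the per cent of the stretch measures something else, the place on the way.

Do the two bonds to H7 change together or one after the other? H7-C7 and H7-O1 are about equally far along at the transition state. H7-C7 reaches half of its change at 39% of the stretch of the path in which the bonds change, and H7-O1 reaches half of its change at 40% of that stretch. The blind forecast that H7-C7 would change before H7-O1 along the path stays open: the calculation does not settle it.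

Next, the shape of the profile. The forecast that the path would run in one stage holds: the path runs in one stage.

Then take H7-C7 and H7-O1 once more. 99% into the stretch of the path in which the bonds change, the electronic energy at B3LYP-D3(BJ)/def2-SVP in the gas phase stands at 16.8 kcal/mol above the minimum at the reactant end of the path; H7-O1 is 0.98 Å long (bond order 0.78), H7-C7 is 1.94 Å long (0.06).

The point at 99% of that stretch is not the path's end: its energy stands 3.5 kcal/mol above the minimum at the product end of the path. Then comes a reaction energy of 13.3 kcal/mol between the minima at the two ends of the path, in electronic energy at B3LYP-D3(BJ)/def2-SVP in the gas phase.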